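Note to self, reading `CC[CH:9]=[N+:7]=[N-:2].C1COC([C:1]#[N:6])O1>>CC[C@H:9]1[N:7]=[N:2][N:6]=[C:1]1C1OCCO1` for what sits at the reacting atoms. C9, the diazo carbon, carries an ethyl group and one hydrogen, and N7 and N2 run on from it as the diazo chain, N7 formally positive and N2 formally negative. C1, the carbon of the cyano group, is bonded to the acetal carbon of a five-membered ring holding two oxygens, and N6 is the terminal nitrogen of that cyano group.

The step drawn here, read from left to right, is a 1,3-dipolar cycloaddition of a diazo compound to a cyano group.

Two bonds form: C9-C1 joins the carbon end of the diazo chain to the cyano carbon, and N2-N6 joins the two terminal nitrogens. C9-N7 drops to a single bond. New in `CC[C@H:9]1[N:7]=[N:2][N:6]=[C:1]1C1OCCO1` is the five-membered ring of C9, N7, N2, N6 and C1, and the formal charges on N7 and N2 are gone. C9 is now a saturated ring carbon and a drawn stereocentre, bearing the ethyl group and its hydrogen, while C1 is a ring carbon double-bonded to N6 and bearing the acetal ring.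

Barriers from the separated molecules, in electronic energy, in the gas phase, on geometries optimised at B3LYP-D3(BJ)/def2-SVP. +3.4 kcal/mol: by so much this step's barrier moves from B3LYP-D3(BJ)/def2-SVP, 10.0 kcal/mol, to B3LYP-D3(BJ)/def2-TZVP, 13.4 kcal/mol. For that change the class's median is +3.5 kcal/mol over 57 steps computed alike; eight of ten lie between +2.4 kcal/mol and +7.0 kcal/mol; this step lies inside that span. The B3LYP-D3(BJ)/def2-TZVP barrier of a next step computed alike is estimated from its B3LYP-D3(BJ)/def2-SVP barrier by adding the class's median, and 3.5 kcal/mol is the allowance: it held in eight of ten or more of these steps. Taken as it is, this step's barrier at B3LYP-D3(BJ)/def2-SVP misses the one at B3LYP-D3(BJ)/def2-TZVP by 3.4 kcal/mol; once the median is added the distance is 0.1 kcal/mol (the sum: 13.5 kcal/mol): within the allowance. None of the 57 steps counted is this step.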